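`COC[c:4]1[c:2]([O:7][CH2:11][CH:3]=[CH2:1])[cH:8][cH:13][cH:10][cH:6]1>>COC[C:4]1=[CH:6][CH:10]=[CH:13][C@@H:8]([CH2:1][CH:3]=[CH2:11])[C:2]1=[O:7]`

`FC(F)[c:6]1c[cH:10][cH:13][cH:8][c:2]1[O:7][CH2:11][CH:3]=[CH2:1]>>FC(F)[C:6]1=C[CH:10]=[CH:13][C@@H:8]([CH2:1][CH:3]=[CH2:11])[C:2]1=[O:7]`

The two reactions shown share their class: either one, taken from left to right as drawn, is a Claisen-type [3,3]-sigmatropic rearrangement of an allyl vinyl or allyl aryl ether, sulfide or amine.

One group separates the two reactions: the methoxymethyl member has a methoxymethyl group on the ring where the difluoromethyl member has a difluoromethyl group. On the left-hand side of each stands a benzene ring with an allyl ether on C2: O7 joins C2 to C11, and the chain runs through C3 to the terminal C1, with a double bond between C3 and C1. C8, the ring carbon on the other side of C2 from the group, carries a hydrogen. On the right-hand side stands a six-membered ring ketone: O7 is the carbonyl oxygen on C2, and C8 is a saturated ring carbon holding its hydrogen and an allyl chain attached through C1, with C3 double-bonded to the terminal C11. C8-C1 is the new bond, and O7-C11 is lost. C2-O7, C11-C3 and C13-C10 each rise to a double bond. C3-C1, C8-C2 and C8-C13 each drop to a single bond. In the methoxymethyl member the group sits on C4, and C2-C4 and C10-C6 each drop to a single bond, while C4-C6 rises to a double bond. In the difluoromethyl member the group sits on C6, and C2-C6 drops to a single bond, while the other ring bond at C6 rises to a double bond and the next one round the ring drops to a single bond. In both members, on both sides, that carbon is bonded to C2 and is one atom removed from O7 and from C8, which hold the bonds that break and form.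

Which member has the lower, that is the more negative, reaction energy is said only for differences above 1.0 kcal/mol; for both members the reaction energy is taken between the reactant and the product, each at its lowest located minimum, right-hand side less left-hand side; the four reaction energies are electronic energies, computed for the gas phase; structures are not part of the comparison: reactants and products are those optimised at B3LYP-D3(BJ)/def2-SVP for both levels.

At M06-2X/def2-TZVP, 10.9 kcal/mol is computed as the reaction energy of the methoxymethyl member, 12.5 kcal/mol as that of the difluoromethyl member: a difference of 1.6 kcal/mol, and the methoxymethyl member lies lower.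

At ωB97M-V/def2-TZVP the methoxymethyl member shows a reaction energy of 7.7 kcal/mol, the difluoromethyl member one of 9.3 kcal/mol: the methoxymethyl member is lower in reaction energy by 1.6 kcal/mol.

Run the difluoromethyl member's reaction forwards and the methoxymethyl member's backwards, on paper: the energy of that exchange is the difluoromethyl member's reaction energy less the methoxymethyl member's.

Putting ωB97M-V/def2-TZVP in place of M06-2X/def2-TZVP shifts the methoxymethyl member's reaction energy by -3.2 kcal/mol and the difluoromethyl member's by -3.2 kcal/mol: the difference stays at +1.6 kcal/mol, the same to the tenth.

For 1,459 pairs from 1,490 reactions of the class, signs aside, the median is 2.6 kcal/mol for a reaction energy's shift and 0.3 kcal/mol for a difference's change, and 0.5 kcal/mol bounds the change in eight pairs out of ten; ranking is possible at M06-2X/def2-TZVP for 1,037 pairs: at ωB97M-V/def2-TZVP the ranking comes out the same in 982, opposite in none, too close to call in 55; this pair is part of that count.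

For a pair of the class that was not counted, the difference at M06-2X/def2-TZVP is kept as the estimate at ωB97M-V/def2-TZVP, with 0.5 kcal/mol either way covering eight cases out of ten; in 982 of the 1,037 ranked pairs the lower member stays the same; one reaction energy alone shifts by 2.6 kcal/mol in the median, at least double the 0.3 kcal/mol of a difference; the 0.5 kcal/mol reflects how the differences scatter, not how accurate either level is.

The rule holds exactly here: the difference is the same to the tenth at both settings; and the methoxymethyl member keeps the lower reaction energy from M06-2X/def2-TZVP to ωB97M-V/def2-TZVP.

How often such an estimate holds was counted on some computed cases of the class; for further cases it may hold less often.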